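Which groups sit on the reacting atoms? In `NC(=O)[C@@H:7]([CH3:5])[O:4][CH:3]=[O:9]>>NC(=O)[CH:7]=[CH2:5].[O:4]=[CH:3][OH:9]`, C7 carries a carboxamide group, a hydrogen, the methyl carbon C5, which holds H5, and the oxygen O4 of a formate group, whose carbon is C3 and whose carbonyl oxygen is O9.

As drawn, from left to right, this step is an ester pyrolysis (syn elimination of an acid from a carboxylic or carbonic ester).

What are the molecules on each side? The left side holds one molecule, the formate ester of lactamide, `C[C@@H](OC=O)C(N)=O`. The right side holds two: acrylamide, `C=CC(N)=O`, and formic acid, `O=CO`.

Which bonds are gone and which are new? H5-C5 breaks and C7-O4 breaks. H5-O9 forms, as H5 passes from C5 to O9. C5-C7 rises to a double bond. At C3, O4-C3 rises to a double bond and C3-O9 drops to a single bond.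

What do the reacting atoms form at the transition state? They form a ring of six atoms.

The two levels differ in how the energy is computed, not in the structures: the geometries are those of B3LYP-D3(BJ)/def2-SVP; electronic energies in the gas phase are used throughout; reaction energies are differences between the separate, relaxed molecules of the two sides.

At B3LYP/def2-SVP this step's reaction energy is 18.4 kcal/mol; at B3LYP-D3(BJ)/def2-SVP it is 22.6 kcal/mol, a shift of +4.2 kcal/mol.

For this class (220 counted steps), the median shift is +4.8 kcal/mol and eight of ten fall between +3.9 kcal/mol and +6.5 kcal/mol; among those counted, this step lies inside that span.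

For a further step in this class, add 4.8 kcal/mol to its reaction energy at B3LYP/def2-SVP to estimate the one at B3LYP-D3(BJ)/def2-SVP, usually to within 1.7 kcal/mol (how far that span reaches from its median); it is the shift's spread that the margin measures: how near either level comes to the true value is another matter.

On this step: 18.4 kcal/mol plus 4.8 kcal/mol gives 23.2 kcal/mol, where B3LYP-D3(BJ)/def2-SVP gives 22.6 kcal/mol, 0.6 kcal/mol away, inside the margin.

How often such an estimate holds was counted on some computed cases of the class; for further cases it may hold less often.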